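Let us start with what the board shows. We draw the methoxy member as `CO[C@@:1]12[CH:6]=[CH:2][C@@H:9]([C:3](=O)[O:4]1)[C:8](SC)=[CH:5]2`. C1 and C9 are the two bridgeheads. Two carbon bridges join them, C6 and C2 on one side and C5 and C8 on the other, each with a double bond. The ester bridge of O4 and C3 joins them as well. C1 carries the methoxy group, and the methylthio group stands on C8, next to C9. The trifluoromethyl member keeps every label and has a trifluoromethyl group on C1 in place of the methoxy group: `CS[C:8]1=[CH:5][C@@:1]2(C(F)(F)F)[CH:6]=[CH:2][C@@H:9]1[C:3](=O)[O:4]2`.

The reaction as drawn for the methoxy member is `CO[C@@:1]12[CH:6]=[CH:2][C@@H:9]([C:3](=O)[O:4]1)[C:8](SC)=[CH:5]2>>CO[c:1]1[cH:6][cH:2][cH:9][c:8](SC)[cH:5]1.O=[C:3]=[O:4]`. C1-O4 breaks and C9-C3 breaks, carbon dioxide leaves, and the carbon ring comes out as a benzene ring. The one change therefore sits directly on an atom that loses a bond.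

One convention for the board: the bond orders are of Wiberg's kind, in the IAO basis and the charges are IAO charges, at B3LYP-D3(BJ)/def2-SVP.

From the structures alone, the forecaster reasoned that C1-O4 should be further along than C9-C3 at the transition state. It reasoned that C1 would carry positive charge there. The forecaster argued that the methoxy oxygen should feed a lone pair into C1. It thought that the trifluoromethyl group would raise the energy of any positive charge on C1. The forecaster expected the methoxy member to have the lower barrier and guessed a gap between the two.

What follows is electronic energy at ωB97M-V/def2-TZVP on geometries from B3LYP-D3(BJ)/def2-SVP in the gas phase wherever nothing else is named, with each barrier counted from the minimum at the reactant end of the path. On the direction, the blind forecast that the methoxy member would have the lower barrier holds: the barrier in electronic energy above the minimum at the reactant end of the path at ωB97M-V/def2-TZVP//B3LYP-D3(BJ)/def2-SVP in the gas phase for the methoxy member, 8.6 kcal/mol, is lower than that for the trifluoromethyl member, 20.2 kcal/mol. The blind forecast of 5.0 kcal/mol for the gap by which the methoxy member would lie below the other, both barriers taken in electronic energy above the minimum at the reactant end of the path at ωB97M-V/def2-TZVP//B3LYP-D3(BJ)/def2-SVP in the gas phase, came out 6.6 kcal/mol too small. In the calculation, the barrier in electronic energy above the minimum at the reactant end of the path at ωB97M-V/def2-TZVP//B3LYP-D3(BJ)/def2-SVP in the gas phase of the methoxy member lies 11.6 kcal/mol below that of the trifluoromethyl member. The methoxy member also has a 4.8 kcal/mol barrier in electronic energy above the minimum at the reactant end of the path at B3LYP-D3(BJ)/def2-SVP in the gas phase for the methoxy member. The trifluoromethyl member shows a 14.4 kcal/mol barrier in electronic energy above the minimum at the reactant end of the path at B3LYP-D3(BJ)/def2-SVP in the gas phase for the trifluoromethyl member.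

Now we look at each transition state. The varied group stands on C1. The bond to ask about now is C1-O4, and the share of its change in bond order that C1-O4 has made at the transition state of the methoxy member, 44%, is smaller than that at the transition state of the trifluoromethyl member, 52%. Then we turn to the other breaking bond, C9-C3: the share of its change in bond order that C9-C3 has made at the transition state of the methoxy member, 12%, is smaller than that at the transition state of the trifluoromethyl member, 25%. Next we compare the two bonds within each member. C1-O4 is further along than C9-C3 at the transition state of the trifluoromethyl member, and at the transition state of the methoxy member, C9-C3 is less advanced than C1-O4. Along the whole series, the transition state is early in both members.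

We go on to the charges, atom by atom along C1-O4. The charge on C1 at the transition state of the trifluoromethyl member, 0.13 e, is more negative than that at the transition state of the methoxy member, 0.37 e, and the charge on O4 at the transition state of the methoxy member, -0.44 e, is more negative than that at the transition state of the trifluoromethyl member, -0.41 e. Over at the other breaking bond, the two members are about the same in the charge on C9 and the charge on C3, all at the transition state. At the end of the path, the reaction energy in electronic energy between the minima at the two ends of the path at ωB97M-V/def2-TZVP//B3LYP-D3(BJ)/def2-SVP in the gas phase for the trifluoromethyl member, -46.5 kcal/mol, and that for the methoxy member, -45.7 kcal/mol, are about the same.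

Does the share of change made by C9-C3 go along with the barrier in this pair?

In this pair the lower barrier in electronic energy above the minimum at the reactant end of the path at ωB97M-V/def2-TZVP//B3LYP-D3(BJ)/def2-SVP in the gas phase goes with the smaller share of its change in bond order that C9-C3 has made at the transition state.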